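`CCC[C-:3]([C:1](C)=[CH2:9])[N+:4](C)=[CH2:5]`

Look at one thing only, the group on C3: a propyl group in one member, a 4-bromophenyl group in the other. Every other atom stays as it was. Here is the propyl member as drawn: `CCC[C-:3]([C:1](C)=[CH2:9])[N+:4](C)=[CH2:5]>>CCC[C:3]1=[C:1](C)[CH2:9][CH2:5][N:4]1C`. The 4-bromophenyl member starts from `C=C(C)[C-](c1ccc(Br)cc1)[N+](=C)C` and ends at `CC1=C(c2ccc(Br)cc2)N(C)CC1`.

What can you read off these structures? C3 carries the formal negative charge and N4 the formal positive charge, and these two atoms are bonded to each other. N4 also holds a methyl group and the methylene end C5. C1 holds a methyl group and the methylene end C9. Now bring those two ends together: C5-C9 forms. In the same step C3-C1 rises to a double bond, N4-C5 drops to a single bond and C1-C9 drops to a single bond. The product is a neutral five-membered ring.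

Where does the changed group sit, then? C3 is neither end of the new bond. It is the atom joined to both C1 and N4, and each of those two carries one end of C5-C9. The group is therefore one atom away from the atoms that carry the new bond's ends.

That leaves you with some open questions. What does the exchange do to the barrier? How far has the new bond come at each transition state? Where does each step end?

Energies are given in electronic energy at ωB97M-V/def2-TZVP//B3LYP-D3(BJ)/def2-SVP in the gas phase and a barrier is counted from the reactant at its lowest located minimum, unless something else is named. Take the barrier now: going from the propyl member to the 4-bromophenyl member raises the barrier in electronic energy above the reactant at its lowest located minimum at ωB97M-V/def2-TZVP//B3LYP-D3(BJ)/def2-SVP in the gas phase by 1.7 kcal/mol, from 8.2 kcal/mol to 9.9 kcal/mol.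

Next, look at each transition state. C5-C9 is the one bond drawn as forming, and it is the bond to ask about. How far has it come in each member? The bond orders are of Wiberg's kind, in the IAO basis, at B3LYP-D3(BJ)/def2-SVP. With that scale in hand, the share of its change in bond order that C5-C9 has made at the transition state of the propyl member, 27%, and that at the transition state of the 4-bromophenyl member, 28%, are about the same. And where do these saddle points lie on the path? Here the transition state is early in both members.

What about the end of each step, the ring itself? For the two products, the reaction energy in electronic energy between the reactant and the product, each at its lowest located minimum at ωB97M-V/def2-TZVP//B3LYP-D3(BJ)/def2-SVP in the gas phase for the propyl member, -51.8 kcal/mol, and that for the 4-bromophenyl member, -50.9 kcal/mol, are about the same.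

How far does the effect on the barrier hang on the level of theory? Put the two barriers from the geometry optimisations beside the ones you have seen: the barrier in electronic energy above the reactant at its lowest located minimum at B3LYP-D3(BJ)/def2-SVP in the gas phase for the 4-bromophenyl member, 11.1 kcal/mol, is higher than that for the propyl member, 8.8 kcal/mol.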